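The groups at the reacting atoms can be read directly from the reaction as drawn: `CC(=O)OC[C:7]#[C:2][CH2:3][O:5][CH:4]=[CH2:9]>>CC(=O)OC[C:7]([CH2:9][CH:4]=[O:5])=[C:2]=[CH2:3]`. As drawn, from left to right, this step is a propargyl Claisen-type [3,3]-sigmatropic rearrangement to an allene. The reactant `[CH2:9]=[CH:4][O:5][CH2:3][C:2]#[C:7]COC(C)=O` is built on a four-carbon chain with a triple bond at its centre, between C7 and C2, and neither of these two alkyne carbons bears a hydrogen. C7 bears the acetoxymethyl group, a methylene carbon joined through oxygen to an acetate ester. This group lies beyond the reacting atoms and keeps all its own bonds in the step. C2 bears the methylene carbon C3, whose other heavy neighbour is the ether oxygen O5. O5 is bonded in turn to C4, the inner carbon of a vinyl group; C4 bears one hydrogen, and C9, the outer end of that group, bears two.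

Between the two sides of the drawn reaction, one bond forms and one breaks. C9-C7 forms, joining the vinyl end to the alkyne carbon that bears the acetoxymethyl group, and O5-C3 breaks. Four further bonds change their order: C4-O5 rises to a double bond, C9-C4 drops to a single bond, C3-C2 rises to a double bond, and C2-C7 drops from a triple to a double bond. At the saddle point the reacting atoms form a ring of six atoms, running C7, C2, C3, O5, C4, C9. The product `[CH2:3]=[C:2]=[C:7]([CH2:9][CH:4]=[O:5])COC(C)=O` is an allene with C2 as its central carbon and C3 as a methylene end. Its other end, C7, now bears C9, a methylene carbon attached to the aldehyde carbon C4, whose carbonyl oxygen is O5.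

Gas phase, electronic energies, barriers from the reactant at its lowest located minimum; the geometries come from B3LYP-D3(BJ)/def2-SVP. 27.4 kcal/mol at B3LYP-D3(BJ)/def2-SVP, 26.8 kcal/mol at B3LYP-D3(BJ)/def2-TZVP: this step's barrier moves by -0.6 kcal/mol between the two. In its class, 112 steps computed alike, the same change comes to -1.1 kcal/mol in the median and to between -1.8 kcal/mol and +0.3 kcal/mol in eight of ten: this step lies inside that span. For a next step of this class computed alike: add the class's median to the barrier at B3LYP-D3(BJ)/def2-SVP and allow for 1.4 kcal/mol: in eight of ten or more of these steps the sum lay that near the barrier at B3LYP-D3(BJ)/def2-TZVP. This step's own sum, 26.3 kcal/mol, misses its barrier at B3LYP-D3(BJ)/def2-TZVP by 0.5 kcal/mol: within the allowance; taken as it is, the barrier at B3LYP-D3(BJ)/def2-SVP misses that at B3LYP-D3(BJ)/def2-TZVP by 0.6 kcal/mol; this step is one of the 112 steps counted.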